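`COC(=O)[C:8]1=[CH:7][C@@H:6]2C[C@H](c3nccs3)[C@H:2]1[O:5][C:4]2=O`

Start with what you can see in the drawing. C2 carries the lactone oxygen O5, and its two ring neighbours are C8 and the carbon bearing the thiazolyl group. C8 bears the methyl ester and is double-bonded to C7. C7 is bonded to C6, which also carries C4, the carbonyl carbon of the lactone. O5 links C4 back to C2, so a two-atom bridge spans a carbocycle of six atoms. One methylene group separates C6 from the thiazolyl carbon.

Here is the step as drawn: `COC(=O)[C:8]1=[CH:7][C@@H:6]2C[C@H](c3nccs3)[C@H:2]1[O:5][C:4]2=O>>COC(=O)[C:8]1=[CH:2][C@@H](c2nccs2)C[CH:6]=[CH:7]1.O=[C:4]=[O:5]`.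

The step drawn here, read from left to right, is a retro-Diels-Alder loss of carbon dioxide from the bicyclic adduct of a 2-pyrone and an alkene.

What changes? C6-C4 breaks and C2-O5 breaks, so carbon dioxide leaves. C6-C7, C8-C2 and C4-O5 each rise to a double bond, and C7-C8 drops to a single bond.

What should you expect from the structures alone? The forecaster pictured a single cyclic transition state with both bonds partly broken. The forecaster argued that conjugation growing between the ester and the new diene should lower the barrier. The forecaster reasoned that the reaction should run downhill in electronic energy, and it thought the drop would stay limited because the new pi bonds would be weaker than the lost sigma bonds. It reasoned that carbon dioxide and the conjugated diene would both be well stabilised.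

What follows is electronic energy at ωB97M-V/def2-TZVP on geometries from B3LYP-D3(BJ)/def2-SVP in the gas phase wherever nothing else is named, with each barrier counted from the reactant at its lowest located minimum.

How high is the climb, then? The calculation finds a barrier of 40.8 kcal/mol in electronic energy above the reactant at its lowest located minimum at ωB97M-V/def2-TZVP//B3LYP-D3(BJ)/def2-SVP in the gas phase. The blind forecast of 31.0 kcal/mol for the barrier in electronic energy above the reactant at its lowest located minimum at ωB97M-V/def2-TZVP//B3LYP-D3(BJ)/def2-SVP in the gas phase was 9.8 kcal/mol too low.

Now walk through the kinds of energy. Zero-point energy brings you to a barrier of 38.0 kcal/mol in electronic energy with zero-point energy above the reactant at its lowest located minimum at ωB97M-V/def2-TZVP//B3LYP-D3(BJ)/def2-SVP in the gas phase. Enthalpy comes next, with a barrier of 38.5 kcal/mol in enthalpy above the reactant at its lowest located minimum at ωB97M-V/def2-TZVP//B3LYP-D3(BJ)/def2-SVP in the gas phase. Harmonic free energy gives a barrier of 37.2 kcal/mol in free energy (harmonic, 1 atm) above the reactant at its lowest located minimum at ωB97M-V/def2-TZVP//B3LYP-D3(BJ)/def2-SVP in the gas phase. Turn to the low modes and you get a barrier of 37.5 kcal/mol in free energy (low modes after Grimme, 1 atm) above the reactant at its lowest located minimum at ωB97M-V/def2-TZVP//B3LYP-D3(BJ)/def2-SVP in the gas phase.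

A standard state is the reference concentration or pressure to which the free energy of a dissolved species is referred. With harmonic modes, the molar reference gives a barrier of 37.2 kcal/mol in free energy (harmonic, 1 M) above the reactant at its lowest located minimum at ωB97M-V/def2-TZVP//B3LYP-D3(BJ)/def2-SVP in the gas phase. With the low modes treated as before, it gives a barrier of 37.5 kcal/mol in free energy (low modes after Grimme, 1 M) above the reactant at its lowest located minimum at ωB97M-V/def2-TZVP//B3LYP-D3(BJ)/def2-SVP in the gas phase.

Now keep the geometries and change the level. On the geometries optimised at B3LYP-D3(BJ)/def2-SVP, the saddle point's and those of the minima on both sides, the barrier in electronic energy above the reactant at its lowest located minimum in the gas phase comes to 34.1 kcal/mol at B3LYP-D3(BJ)/def2-SVP, 37.2 kcal/mol at PBE0-D3(BJ)/def2-TZVP, 41.7 kcal/mol at ωB97X-D/def2-SVP and 40.8 kcal/mol at ωB97M-V/def2-TZVP. Two comparisons with the geometry's own level come next. Set against B3LYP-D3(BJ)/def2-SVP, PBE0-D3(BJ)/def2-TZVP//B3LYP-D3(BJ)/def2-SVP raises the barrier, counted from the reactant at its lowest located minimum, by 3.1 kcal/mol, both in electronic energy in the gas phase. Set against B3LYP-D3(BJ)/def2-SVP, ωB97X-D/def2-SVP//B3LYP-D3(BJ)/def2-SVP raises the barrier, counted from the reactant at its lowest located minimum, by 7.6 kcal/mol, both in electronic energy in the gas phase.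

Where does the step lead? The path ends with a -5.4 kcal/mol reaction energy in electronic energy between the minima at the two ends of the path at ωB97M-V/def2-TZVP//B3LYP-D3(BJ)/def2-SVP in the gas phase. It also shows a -7.3 kcal/mol reaction energy in electronic energy between the minima at the two ends of the path at B3LYP-D3(BJ)/def2-SVP in the gas phase. The separated products show a -0.5 kcal/mol reaction energy in electronic energy between the separate, relaxed molecules of the two sides at ωB97M-V/def2-TZVP//B3LYP-D3(BJ)/def2-SVP in the gas phase. The blind forecast of -12.0 kcal/mol for the reaction energy in electronic energy between the separate, relaxed molecules of the two sides at ωB97M-V/def2-TZVP//B3LYP-D3(BJ)/def2-SVP in the gas phase was 11.5 kcal/mol too low.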